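Which groups sit on the reacting atoms? The reaction as drawn is `CO[C:8](=[CH2:7])[O:1][CH2:5][C:9]#[C:2]C1OCCO1>>CO[C:8]([CH2:7][C:2](C1OCCO1)=[C:9]=[CH2:5])=[O:1]`. C8 carries a methoxy group and O1, and a double bond ties it to the methylene end C7. O1 leads on to the methylene carbon C5, and C5 is joined to the alkyne carbon C9. The other alkyne carbon, C2, carries the dioxolane ring.

Which bonds change? The new bond C7-C2 forms, and O1-C5 breaks. C8-O1 rises to a double bond, and C7-C8 drops to a single bond. C5-C9 rises to a double bond, and C9-C2 drops to a double bond. At the transition state the reacting atoms form a ring of six atoms. The step drawn here, read from left to right, is a propargyl Claisen-type [3,3]-sigmatropic rearrangement to an allene.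

What might the structures lead one to anticipate? The forecaster reasoned that the methoxy group on C8 should ease the barrier by supporting a partial positive charge on C8 as O1-C5 stretches. The dioxolane ring on C2 was expected to leave the barrier almost untouched, with a slight extra cost for bending the alkyne toward the allene. The forecaster argued that turning the ketene acetal into an ester should pay strongly. It thought the allene would take back part of that gain, and it concluded that the step should still run clearly downhill.

How high is the saddle point? Energies are given in electronic energy at ωB97M-V/def2-TZVP//B3LYP-D3(BJ)/def2-SVP in the gas phase and a barrier is counted from the reactant at its lowest located minimum, unless something else is named. The calculation finds a barrier that comes to 24.8 kcal/mol in electronic energy above the reactant at its lowest located minimum at ωB97M-V/def2-TZVP//B3LYP-D3(BJ)/def2-SVP in the gas phase. The blind forecast of 29.0 kcal/mol for the barrier in electronic energy above the reactant at its lowest located minimum at ωB97M-V/def2-TZVP//B3LYP-D3(BJ)/def2-SVP in the gas phase turned out 4.2 kcal/mol too high.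

What happens to this barrier when the kind of energy changes? Adding the zero-point term leaves a barrier that comes to 23.2 kcal/mol in electronic energy with zero-point energy above the reactant at its lowest located minimum at ωB97M-V/def2-TZVP//B3LYP-D3(BJ)/def2-SVP in the gas phase. The enthalpy brings a barrier that comes to 23.1 kcal/mol in enthalpy above the reactant at its lowest located minimum at ωB97M-V/def2-TZVP//B3LYP-D3(BJ)/def2-SVP in the gas phase.

The free energy of activation is the difference in free energy between the saddle point and the reactant, the quantity that enters the rate of a step. The harmonic treatment yields a barrier that comes to 23.3 kcal/mol in free energy (harmonic, 1 atm) above the reactant at its lowest located minimum at ωB97M-V/def2-TZVP//B3LYP-D3(BJ)/def2-SVP in the gas phase. Treating the low modes after Grimme yields a barrier that comes to 23.3 kcal/mol in free energy (low modes after Grimme, 1 atm) above the reactant at its lowest located minimum at ωB97M-V/def2-TZVP//B3LYP-D3(BJ)/def2-SVP in the gas phase. A change of standard state brings a barrier that comes to 23.3 kcal/mol in free energy (harmonic, 1 M) above the reactant at its lowest located minimum at ωB97M-V/def2-TZVP//B3LYP-D3(BJ)/def2-SVP in the gas phase. With both changes the step has a barrier that comes to 23.3 kcal/mol in free energy (low modes after Grimme, 1 M) above the reactant at its lowest located minimum at ωB97M-V/def2-TZVP//B3LYP-D3(BJ)/def2-SVP in the gas phase.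

Where does the step lead? The path has a reaction energy that comes to -45.4 kcal/mol in electronic energy between the minima at the two ends of the path at ωB97M-V/def2-TZVP//B3LYP-D3(BJ)/def2-SVP in the gas phase. The geometry level shows a reaction energy that comes to -46.5 kcal/mol in electronic energy between the minima at the two ends of the path at B3LYP-D3(BJ)/def2-SVP in the gas phase. Next comes a reaction energy that comes to -42.8 kcal/mol in electronic energy between the reactant and the product, each at its lowest located minimum at ωB97M-V/def2-TZVP//B3LYP-D3(BJ)/def2-SVP in the gas phase. The blind forecast of -19.0 kcal/mol for the reaction energy in electronic energy between the reactant and the product, each at its lowest located minimum at ωB97M-V/def2-TZVP//B3LYP-D3(BJ)/def2-SVP in the gas phase turned out 23.8 kcal/mol too high.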